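On seeing `CC[C:4](=O)[O:1]/[CH:5]=[N:9]/c1cccc(C#N)c1>>CC[C:4](=O)[N:9](c1cccc(C#N)c1)[CH:5]=[O:1]`, the forecaster thought that an acyl group should hop from oxygen to nitrogen. As drawn, from left to right, this step is a Mumm rearrangement.

What can be read off the structures before anything else? In the reactant C4 carries the ethyl group, a carbonyl oxygen and O1, and O1 is joined to C5, which is double-bonded to N9. N9 bears an aryl ring with a cyano group in the meta position. In the product N9 holds C4, C5 and that ring, and O1 is the formyl oxygen on C5. So N9-C4 forms and O1-C4 breaks, while C5-O1 rises to a double bond and C5-N9 drops to a single bond.

The forecaster pictured N9 attacking C4 in one motion with O1 letting go. It reasoned that this tight, bent arrangement of N9, C4, O1 and C5 could not line up the incoming nitrogen and the leaving oxygen well. The forecaster argued that the cyano group should make the lone pair on N9 less available. It thought that the ethyl group on C4 should mildly disfavour the attack. These effects were expected to put the barrier well above that of an open-chain acyl transfer. The forecaster reasoned that the drive toward a nitrogen shared by two carbonyls should keep the barrier from being prohibitive. The forecaster judged that the downhill direction should shift the saddle slightly toward the reactant side, and that N9-C4 should stay somewhat longer than O1-C4. It concluded that both bonds should stand close to midway, and that the transition state would be central.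

Each of those claims needs its number, and the first thing to establish is the object itself. Is there a true saddle point between these two ends? The optimised structure has a single imaginary frequency of 323i cm-1.

Now the lengths. How far does the breaking bond stretch on the way up? The calculation shows an O1-C4 distance of 1.42 Å at the reactant end of the path and an O1-C4 distance of 1.85 Å at the transition state. The forecast of 1.85 Å for O1-C4 is exactly the calculated value and counts as a hit. And the bond that forms, how far does it stand from its final length? The computed path has an N9-C4 distance of 1.43 Å at the product end of the path and an N9-C4 distance of 1.94 Å at the transition state. The forecast of 1.95 Å for N9-C4 is 0.01 Å longer than the calculated value and counts as a hit.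

How much of each bond remains at the saddle? Bond orders are Wiberg bond orders in the IAO basis and charges are IAO charges, at B3LYP-D3(BJ)/def2-SVP. The forming and breaking pair shows an N9-C4 bond order of 0.39 at the transition state and an O1-C4 bond order of 0.40. Around C5 the structure has a C5-O1 bond order of 1.40 and a C5-N9 bond order of 1.49. Measured against the two ends of the path, N9-C4 has made 37% of its change in bond order, and O1-C4 has made 56% of its change in bond order. The blind forecast that the transition state would be central holds: the transition state is central, with the two forming and breaking bonds have made 46% of their change in bond order on average at the transition state, and the structure has a synchronicity of 0.79 at the transition state.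

Does charge shift between the atoms on the way up? The leaving oxygen carries -0.32 e on O1 at the reactant end of the path and -0.42 e on O1 at the transition state. The attacking nitrogen shows -0.32 e on N9 at the reactant end of the path and -0.29 e on N9 at the transition state. The acyl carbon shows 0.54 e on C4 at the reactant end of the path and 0.50 e on C4 at the transition state.

What remains is the height, and an energy means nothing until its terms are named. Energies are given in electronic energy at ωB97M-V/def2-TZVP//B3LYP-D3(BJ)/def2-SVP in the gas phase and a barrier is counted from the reactant at its lowest located minimum, unless something else is named. What does the whole step cost or release? Between its two ends the calculation finds a reaction energy of -10.6 kcal/mol between the reactant and the product, each at its lowest located minimum, in electronic energy at ωB97M-V/def2-TZVP//B3LYP-D3(BJ)/def2-SVP in the gas phase. Would a surrounding medium change the climb? Going from the gas phase to the SMD (solvation model based on density) continuum model of acetonitrile at B3LYP-D3(BJ)/def2-SVP, in electronic energy, moves the barrier, counted from the reactant at its lowest located minimum, by 1.0 kcal/mol: the two values count as about the same. Going from the gas phase to the SMD (solvation model based on density) continuum model of toluene at B3LYP-D3(BJ)/def2-SVP, in electronic energy, lowers the barrier, counted from the reactant at its lowest located minimum, by 1.1 kcal/mol. And how much hangs on the choice of method? With the saddle point and the minima on both sides kept as optimised at B3LYP-D3(BJ)/def2-SVP, the barrier in electronic energy above the reactant at its lowest located minimum in the gas phase comes to 22.1 kcal/mol at B3LYP-D3(BJ)/def2-SVP, 24.6 kcal/mol at B3LYP/6-31G(d), 27.8 kcal/mol at M06-2X/6-31G(d), 23.9 kcal/mol at ωB97X-D/6-311+G(d,p) and 24.7 kcal/mol at ωB97M-V/def2-TZVP. The blind forecast of 29.0 kcal/mol for the barrier in electronic energy above the reactant at its lowest located minimum at ωB97M-V/def2-TZVP//B3LYP-D3(BJ)/def2-SVP in the gas phase lies 4.3 kcal/mol over the calculated value.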